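A: The forecaster reasoned from the two sides of the drawing that one motion should carry the one to the other. The drawing is `CC[C@:9](c1ccoc1)([C:6](=[O:1])[O-:4])[N+:5](=O)[O-:3]>>CC/[C:9](c1ccoc1)=[N+:5](\[O-])[O-:3].[C:6](=[O:1])=[O:4]`. The step drawn here, read from left to right, is a loss of carbon dioxide from a nitroacetate anion.

B: Which motion did it have in mind?

A: The forecaster reasoned that the coordinate should be the stretching of C6-C9. It pictured the carboxyl carbon flattening toward linear carbon dioxide and C9 flattening toward a trigonal carbon along the way.

B: Read me the drawing before we go on. What is on C9, and what changes?

A: C9 carries an ethyl chain, a furan ring, the nitro group and the carboxylate. C6-C9 breaks, O4-C6 rises to a double bond, C9-N5 rises to a double bond, and the double bond from N5 to the unlabelled nitro oxygen drops to a single bond. Carbon dioxide leaves, and the other fragment keeps the negative charge.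

B: How did the forecaster get from those groups to an estimate of the barrier?

A: It reasoned that the nitro group would take up the electron pair left on C9. It expected the furan ring to add conjugation to the developing carbon-nitrogen double bond. The forecaster argued that the carboxylate and the nitro group would repel each other on one carbon, and that the starting bond would therefore be long and weak. It expected a barrier below what an unactivated carboxylate would need, and it argued that charge would still have to migrate from the carboxylate onto the nitro oxygens.

B: And the saddle point?

A: The forecaster pictured the carboxyl group partly linear and C9 partly planar there, and it concluded that the transition state would be central. It also guessed a distance for C6-C9 at that point.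

B: Now the calculation. What does it make of the path and of the bond that breaks?

A: The path has a single stage. The optimised reactant has C6-C9 measuring 1.60 Å at the reactant end of the path. The saddle point carries a single imaginary frequency of 329i cm-1, and its geometry has C6-C9 measuring 2.17 Å at the transition state. The forecast of 2.15 Å for C6-C9 proved 0.02 Å too short, which counts as a hit.

B: Where does the charge sit on the two carbons of that bond?

A: The bond orders are of Wiberg's kind, in the IAO basis and the charges are IAO charges, at B3LYP-D3(BJ)/ma-def2-SVP (with p functions on hydrogen). The calculation assigns a charge of 0.52 e on C6 at the reactant end of the path and a charge of 0.60 e on C6 at the transition state. The partner atom carries a charge of 0.02 e on C9 at the reactant end of the path and a charge of -0.05 e on C9 at the transition state.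

B: How far have the bonds come at the saddle point?

A: The bond under cleavage shows a bond order of 0.29 for C6-C9, and C6-C9 has made 64% of its change in bond order. Around the departing carbon there is a bond order of 1.74 for O4-C6 alongside a bond order of 1.76 for C6-O1. On the nitrogen side the structure has a bond order of 1.16 for C9-N5 alongside a bond order of 1.32 for N5-O3. As to the position on the path, the blind forecast that the transition state would be central does not hold: this is a late transition state.

B: That leaves the energies. What is the convention, and what does the whole step cost?

A: Energies are given in electronic energy with zero-point energy at ωB97M-V/def2-TZVP//B3LYP-D3(BJ)/ma-def2-SVP (with p functions on hydrogen) in a conductor-like polarizable continuum model of water and a barrier is counted from the minimum at the reactant end of the path, unless something else is named; the geometries were optimised in that medium too. For the step from end to end the calculation returns a 2.3 kcal/mol reaction energy in electronic energy with zero-point energy between the minima at the two ends of the path at ωB97M-V/def2-TZVP//B3LYP-D3(BJ)/ma-def2-SVP (with p functions on hydrogen) in a conductor-like polarizable continuum model of water.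

B: What does the medium do to the climb?

A: The barrier, counted from the reactant at its lowest located minimum, rises by 7.2 kcal/mol on the way from the gas phase into a conductor-like polarizable continuum model of water, at B3LYP-D3(BJ)/ma-def2-SVP (with p functions on hydrogen), both on the geometries optimised in a conductor-like polarizable continuum model of water, in electronic energy.

B: And how high is the climb itself across the functionals?

A: With the saddle point and the minima on both sides kept as optimised at B3LYP-D3(BJ)/ma-def2-SVP (with p functions on hydrogen), the barrier in electronic energy with zero-point energy above the minimum at the reactant end of the path in a conductor-like polarizable continuum model of water comes to 6.8 kcal/mol at B3LYP-D3(BJ)/ma-def2-SVP (with p functions on hydrogen), 10.0 kcal/mol at M06-2X/def2-TZVP, 7.8 kcal/mol at PBE0-D3(BJ)/def2-TZVP, 10.3 kcal/mol at ωB97X-D/def2-TZVP and 11.8 kcal/mol at ωB97M-V/def2-TZVP. The blind forecast of 21.0 kcal/mol for the barrier in electronic energy with zero-point energy above the minimum at the reactant end of the path at ωB97M-V/def2-TZVP//B3LYP-D3(BJ)/ma-def2-SVP (with p functions on hydrogen) in a conductor-like polarizable continuum model of water proved 9.2 kcal/mol too high.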